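The molecule `C[C:9]1=[C:4](c2ccc(Br)cc2)[CH2:3]N(C)[CH2:7]1` is a five-membered ring with a methyl group on its nitrogen. The nitrogen is bonded to two methylene carbons, C3 and C7; C3 carries H3 and C7 carries H7. C3 is bonded to C4, which bears the bromophenyl group, and C7 is bonded to C9, which bears a methyl group. C4 and C9 share the double bond of the ring.

The step as drawn is `CN1[CH2:3][C:4](c2ccc(Br)cc2)=[C:9](C)[CH2:7]1>>Cn1[cH:3][c:4](-c2ccc(Br)cc2)[c:9](C)[cH:7]1.[H][H]`. As drawn, from left to right, this step is a loss of dihydrogen from a five-membered ring (a 1,4-elimination across the ring). Two bonds break, H3-C3 and C7-H7, and one forms, H3-H7. In the drawn product, C4-C9 drops to a single bond, while C3-C4 and C9-C7 rise to double bonds.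

The forecaster pictured a single transition state for the loss of both hydrogens. It reasoned that the nitrogen lone pair would complete an aromatic sextet in the product. It thought this gain would be limited in a ring of this kind, and it argued that the cost of breaking two carbon-hydrogen bonds would stay the same. The forecaster judged that the bromophenyl and methyl groups would neither help nor hurt much. The forecaster expected a reaction energy close to thermoneutral and slightly uphill. The forecaster thought the two strong carbon-hydrogen bonds would be hard to break at once. It also expected the neighbouring nitrogen to weaken those bonds somewhat and ease the barrier a little.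

Energies are given in electronic energy at ωB97M-V/def2-TZVP//B3LYP-D3(BJ)/def2-SVP in the gas phase, unless something else is named, and a barrier is counted from the reactant at its lowest located minimum. The bare electronic energy is the place to start. For this saddle point the calculation arrives at a barrier in electronic energy above the reactant at its lowest located minimum at ωB97M-V/def2-TZVP//B3LYP-D3(BJ)/def2-SVP in the gas phase that comes to 48.1 kcal/mol. The blind forecast of 52.0 kcal/mol for the barrier in electronic energy above the reactant at its lowest located minimum at ωB97M-V/def2-TZVP//B3LYP-D3(BJ)/def2-SVP in the gas phase came out 3.9 kcal/mol too high.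

Zero-point energy is the next correction a chemist would ask about. Here the step has a barrier in electronic energy with zero-point energy above the reactant at its lowest located minimum at ωB97M-V/def2-TZVP//B3LYP-D3(BJ)/def2-SVP in the gas phase that comes to 43.4 kcal/mol. Taken as a shift, going from electronic energy to electronic energy with zero-point energy at B3LYP-D3(BJ)/def2-SVP in the gas phase lowers the barrier, counted from the reactant at its lowest located minimum, by 4.6 kcal/mol.

The enthalpy of activation is the heat content of the saddle point minus that of the reactant, with vibrations and thermal motion counted on top of the bare electronic energy. The step then shows a barrier in enthalpy above the reactant at its lowest located minimum at ωB97M-V/def2-TZVP//B3LYP-D3(BJ)/def2-SVP in the gas phase that comes to 43.1 kcal/mol. Seen the same way, going from electronic energy to enthalpy at B3LYP-D3(BJ)/def2-SVP in the gas phase lowers the barrier, counted from the reactant at its lowest located minimum, by 5.0 kcal/mol.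

Free energy comes next, and the harmonic treatment gives a barrier in free energy (harmonic, 1 atm) above the reactant at its lowest located minimum at ωB97M-V/def2-TZVP//B3LYP-D3(BJ)/def2-SVP in the gas phase that comes to 43.8 kcal/mol. Handling the low modes separately yields a barrier in free energy (low modes after Grimme, 1 atm) above the reactant at its lowest located minimum at ωB97M-V/def2-TZVP//B3LYP-D3(BJ)/def2-SVP in the gas phase that comes to 43.8 kcal/mol. The standard state comes last, with a barrier in free energy (low modes after Grimme, 1 M) above the reactant at its lowest located minimum at ωB97M-V/def2-TZVP//B3LYP-D3(BJ)/def2-SVP in the gas phase that comes to 43.8 kcal/mol.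

That leaves the question of where the step leads. The path ends with a reaction energy in electronic energy between the minima at the two ends of the path at B3LYP-D3(BJ)/def2-SVP in the gas phase that comes to 4.4 kcal/mol. The same two minima have a reaction energy in electronic energy between the minima at the two ends of the path at ωB97M-V/def2-TZVP//B3LYP-D3(BJ)/def2-SVP in the gas phase that comes to 6.2 kcal/mol. The two sides show a reaction energy in electronic energy between the separate, relaxed molecules of the two sides at ωB97M-V/def2-TZVP//B3LYP-D3(BJ)/def2-SVP in the gas phase that comes to 7.8 kcal/mol. The blind forecast of 5.0 kcal/mol for the reaction energy in electronic energy between the separate, relaxed molecules of the two sides at ωB97M-V/def2-TZVP//B3LYP-D3(BJ)/def2-SVP in the gas phase came out 2.8 kcal/mol too low.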